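How far, and which way, is the barrier of the step `N[C:7](=O)[NH:2]N[C:4](N)=[O:1]>>N[C:7](=O)[O:1][C:4]1(N)N[NH:2]1` corrected, and what margin does that leave for a further step of its class? The ring of reacting atoms in which the bonds change has four members at the saddle point: N2, C4, O1 and C7. The bonds that change in this step: a carbon-nitrogen bond forms, a carbon-oxygen bond forms, a carbon-nitrogen bond breaks and a carbon-oxygen double bond becomes a single bond; the members of its class, steps that start from one molecule, drawn from two public data sets and recomputed here, share this pattern. Membership goes by the changing bonds and by which of them share an atom, not by what else the molecule bears; the largest member has 9 non-hydrogen atoms. The reactant is an open chain in which two carbonyl carbons, C7 and C4, stand at the ends of a nitrogen-nitrogen single bond. C7 bears an amino group and a double-bonded oxygen, and its third bond goes to N2. N2 carries one hydrogen and is bonded to the second, unlabelled nitrogen of the chain, which also carries one hydrogen and is bonded to C4. C4 bears its own amino group and the double-bonded O1. In this step N2-C7 breaks, N2-C4 forms, C7-O1 forms, and C4-O1 drops to a single bond. New in the product, `N[C:7](=O)[O:1][C:4]1(N)N[NH:2]1`, is a three-membered ring of C4, N2 and the unlabelled nitrogen. C4 now has four single bonds, to the two ring nitrogens, its amino group and O1, and C7 bears O1 in place of N2. One level throughout, B3LYP-D3(BJ)/def2-SVP, gas phase, geometries and harmonic frequencies included; in this class one molecule passes through the saddle point; each barrier is taken from the minimum at the reactant end of the path. The zero-point energy is the vibrational energy left at absolute zero; the saddle point's share less the starting point's is added to the electronic barrier. The electronic barrier of this step, 92.5 kcal/mol, becomes 89.6 kcal/mol with zero-point energy: the correction amounts to -2.9 kcal/mol. Over 104 counted steps of the class: a median correction of -1.8 kcal/mol, -3.2 kcal/mol to -0.8 kcal/mol for four in five; this step's correction lies inside that range. With 1.8 kcal/mol taken off, the electronic barrier met the barrier with zero-point energy within 1.4 kcal/mol in at least four of five counted steps; the same serves for a further step of the class. Here: 90.7 kcal/mol with the median correction, 89.6 kcal/mol by the calculation: 1.1 kcal/mol apart, inside the margin.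

How often such an estimate holds was counted on some computed cases of the class; for further cases it may hold less often.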